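Student: In this ring closure, where along the path does the new nitrogen-nitrogen bond get made, and how high is the climb?

Let us begin with what the drawing shows. The reactant is `[H]/N=[C:1](\[C:7](C)=[N:2]\C)[N:6](N)N`. C1 is an imine carbon that bears an N-H imine nitrogen outside the reacting set. C1 is bonded to C7 and to N6. N6 carries two amino groups. C7 carries a methyl group and is doubly bonded to N2, which has a methyl group of its own. The product is `[H]/N=[C:1]1\[C-:7](C)[N:2](C)[N+:6]1(N)N`. One bond forms, N6-N2, and it closes a ring made of C1, C7, N2 and N6. In the product N6 is drawn with a formal positive charge. C7-N2 drops to a single bond, and C7 is drawn with a formal negative charge.

Now, what would someone expect from the structures alone? A forecaster who saw no number reasoned that the lone pair on N6 is shared with the neighbouring imine, so that it should be a poor nucleophile. It thought that N2 should be an unattractive target for such an attack. The forecaster argued that closing so small a ring would compress the angles at C1 and C7. It reasoned that the two amino groups on N6 should make the positive charge there costly. The forecaster pictured a product with separated charges that would get no help from any surroundings, and it assumed that the neighbouring imine would steady the negative carbon only slightly. The forecaster concluded that the step should be strongly endothermic, so the transition state was expected to be late. With one bond forming and the charge shifting smoothly alongside it, a profile in one stage was expected. The forecaster guessed a definite height for the barrier from these costs.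

Two conventions are needed for following the path. For the energies, the level is B3LYP-D3(BJ)/def2-SVP in the gas phase and the energies are given in electronic energy, unless something else is named; a barrier is counted from the minimum at the reactant end of the path. For the bonds, the bond orders are of Wiberg's kind, in the IAO basis.

Watch the distance between N6 and N2 at the top of the profile: 68% into the stretch of the path in which the bonds change, the electronic energy at B3LYP-D3(BJ)/def2-SVP in the gas phase stands at 75.9 kcal/mol above the minimum at the reactant end of the path; N6-N2 is 1.84 Å long (bond order 0.59). The transition state lies at 68% of the stretch of the path in which the bonds change. On the position, the blind forecast that the transition state would be late holds: judged by how far the bond changes have come, the transition state is late.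

The next thing to look at is the same pair of nitrogens close to the product end. There, 95% into the stretch of the path in which the bonds change, the electronic energy at B3LYP-D3(BJ)/def2-SVP in the gas phase stands at 71.3 kcal/mol above the minimum at the reactant end of the path; N6-N2 is 1.61 Å long (bond order 0.83). The blind forecast that the path would run in one stage holds: the path runs in one stage.

That leaves your question about the height. The calculation gives a barrier of 75.9 kcal/mol in electronic energy above the minimum at the reactant end of the path at B3LYP-D3(BJ)/def2-SVP in the gas phase. Single-point energies on the same geometries yield a barrier of 78.7 kcal/mol in electronic energy above the minimum at the reactant end of the path at ωB97M-V/def2-TZVP//B3LYP-D3(BJ)/def2-SVP in the gas phase. As for the number put forward beforehand, the blind forecast of 40.0 kcal/mol for the barrier in electronic energy above the minimum at the reactant end of the path at B3LYP-D3(BJ)/def2-SVP in the gas phase came out 35.9 kcal/mol too low.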